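`COC[CH:4]=[CH2:2].Fc1cc(F)cc([C:3](=[O:7])[O:8][OH:9])c1`

Question: which bonds change in this step, between which atoms, and what barrier does the step have? The alkene carbon C4 bears one hydrogen and a methoxymethyl group, whose methylene joins it to the ether oxygen; C2, its partner across the carbon-carbon double bond, is a terminal methylene end with two hydrogens. In the other molecule, the peroxide oxygen O9 carries H9 and is bonded to O8, and O8 is bonded to the carbonyl carbon C3. That carbon also holds the double-bonded oxygen O7 and a phenyl ring with fluorine atoms at both meta positions. The reaction as drawn is `COC[CH:4]=[CH2:2].Fc1cc(F)cc([C:3](=[O:7])[O:8][OH:9])c1>>COC[C@H:4]1[CH2:2][O:9]1.Fc1cc(F)cc([C:3]([OH:7])=[O:8])c1`. The step drawn here, read from left to right, is an epoxidation of an alkene by a peracid (the Prilezhaev reaction).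

The atom transferred between the two molecules is O9. C2-O9 forms and C4-O9 forms, and C2-C4 drops to a single bond, so a three-membered ring of C2, C4 and O9 closes: an epoxide, with the methoxymethyl group on C4 and a defined configuration drawn at that carbon. To reach the ring, O9 parts from both of its old neighbours: O9-O8 breaks and O9-H9 breaks. At the other end of the peracid, H9-O7 forms, C3-O7 drops to a single bond, and O8-C3 rises to a double bond. The two oxygens on C3 thereby exchange roles, and the second product is the carboxylic acid, with O7 as its hydroxyl oxygen and O8 as its carbonyl oxygen. The fluorinated ring and the ether group stand on both sides of the arrow as drawn.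

The geometries come from B3LYP-D3(BJ)/def2-SVP; the barriers, electronic energies in the gas phase, count from the separated molecules. This step's barrier reads 24.0 kcal/mol at M06-2X/def2-TZVP and 20.0 kcal/mol at ωB97M-V/def2-TZVP, a move by -4.0 kcal/mol. In its class, 149 steps computed alike, the same change comes to -3.9 kcal/mol in the median and to between -4.4 kcal/mol and -3.1 kcal/mol in eight of ten: this step lies inside that span. The barrier at M06-2X/def2-TZVP with the class's median added came within 0.8 kcal/mol of the barrier at ωB97M-V/def2-TZVP in eight of ten or more of these steps: allow for as much on a next step of the class. Held against this step: the sum, 20.1 kcal/mol, lies 0.1 kcal/mol from the barrier at ωB97M-V/def2-TZVP, 20.0 kcal/mol: inside the allowance.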